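Which bonds have to be made and which broken to turn the two molecules of `[CH:1]#[N+:3][CH2-:5].C[C:4](C)=[N:2]C1CC1>>C[C:4]1(C)[CH:1]=[N:3][CH2:5][N:2]1C1CC1` into one ring?

Two bonds have to be made, C1-C4 and C5-N2, and C4-N2 drops to a single bond. The step drawn here, read from left to right, is a 1,3-dipolar cycloaddition of a nitrile ylide to an imine.

Take the ylide `[CH:1]#[N+:3][CH2-:5]` as drawn. It is a chain of three heavy atoms. C1 is one end and carries a single hydrogen, with a triple bond to N3, the middle atom, which bears a formal positive charge. C5 is the other end, a methylene end with a formal negative charge.

The imine `C[C:4](C)=[N:2]C1CC1` has its double bond between C4 and N2. Two methyl groups sit on C4, and a cyclopropyl group sits on N2.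

The product `C[C:4]1(C)[CH:1]=[N:3][CH2:5][N:2]1C1CC1` is one neutral molecule, built on a five-membered ring of three carbons and two nitrogens. In that ring N2 stands between C4 and C5, and N3 stands between C5 and C1, with C1 bonded to C4. The triple bond of the ylide appears there as a double bond ending at N3, and neither formal charge remains. C4 is now a saturated carbon bonded to four non-hydrogen atoms, and N2 has three single bonds to carbon. No pair of atoms bonded on the reactant side comes apart, and the ring closes through the two new bonds alone.

Throughout this class two molecules become one; both reaction energies are taken between the separate, relaxed molecules of the two sides, the reactant side's energy being taken off the product side's; energies, geometries and harmonic frequencies alike come from B3LYP-D3(BJ)/def2-SVP, gas phase; each species counts as an ideal gas at 1 atm, 298.15 K; what is called the entropy term is minus the temperature times the change of entropy: plus where entropy is lost, minus where it is gained. This step has an electronic reaction energy of -58.5 kcal/mol; in free energy it stands at -38.7 kcal/mol: a correction of +19.8 kcal/mol. The entropy term alone comes to +15.3 kcal/mol: the product is one molecule where two moved and turned freely, and that motion is now vibration; zero-point energy and thermal enthalpy make up the other +4.5 kcal/mol of the correction. Leaving the class aside and counting all 30,148 computed steps in which two molecules become one, none larger than 28 non-hydrogen atoms, the corrections centre on a median of +18.1 kcal/mol, with four in five between +16.0 kcal/mol and +19.8 kcal/mol; without a class to go by, the rule by the count of molecules gives the estimate: the electronic reaction energy plus 18.1 kcal/mol, with a margin of 2.1 kcal/mol. That margin comes from the classes counted, most of them cycloadditions, and does not hold for every class: many steps that join two molecules add only about 15 kcal/mol. In this one class 46 steps are counted: median correction +19.3 kcal/mol, four fifths of them between +18.7 kcal/mol and +20.1 kcal/mol; this step lies inside that range. Knowing the class sharpens the estimate: add 19.3 kcal/mol to the electronic reaction energy of a further step to reach the one in free energy, margin 0.8 kcal/mol, which is that range's greatest distance from the median and holds at least four in five of the counted corrections; a margin here is on the correction alone, not on the reaction energy's own accuracy. Worked on this step, the rule by the count of molecules gives -40.4 kcal/mol; the calculation has -38.7 kcal/mol; the two lie 1.7 kcal/mol apart, inside the count's margin of 2.1 kcal/mol. By the class's median, -58.5 kcal/mol plus 19.3 kcal/mol, the estimate for this step is -39.2 kcal/mol: a gap of 0.5 kcal/mol to the computed -38.7 kcal/mol, inside the class's margin of 0.8 kcal/mol; of the two the class's rule lands nearer.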